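`Fc1ccc([C:8]#[N+:1][O-:5])cc1.C/[CH:3]=[CH:9]/Cl`

Student: When somebody quotes the barrier of this cycloaddition, how high is it, and at which level?

Tutor: Start with the ring in which the bonds change. At the saddle point the reacting atoms C8, N1, O5, C9 and C3 form a ring of five atoms. Three of them come from `Fc1ccc([C:8]#[N+:1][O-:5])cc1`, where C8 carries the fluorophenyl group and O5 bears the formal negative charge next to the positive N1. The other two come from `C/[CH:3]=[CH:9]/Cl`, where C3 carries the methyl group and C9 the chlorine. Write the whole step out: `Fc1ccc([C:8]#[N+:1][O-:5])cc1.C/[CH:3]=[CH:9]/Cl>>C[C@@H:3]1[C:8](c2ccc(F)cc2)=[N:1][O:5][C@H:9]1Cl`. Two bonds form, C8-C3 and O5-C9. The triple bond C8-N1 drops to a double bond, and C3-C9 drops to a single bond. The methyl group and the chlorine end up on neighbouring ring carbons of `C[C@@H]1C(c2ccc(F)cc2)=NO[C@H]1Cl`.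

Now to your question. The saddle point and the minima on both sides of it were optimised once, at B3LYP-D3(BJ)/def2-SVP in the gas phase, and every other level is a single point on those structures. What does each level give for the climb from the two separate molecules to the saddle point? How many kilocalories lie between one answer and the next? Before any energy you need the convention: barriers are counted from the separated molecules; unless something else is named they are given in electronic energy, in the gas phase, at B3LYP-D3(BJ)/def2-SVP.

Take the levels by name, the geometry's own level at the head of the list. Here is the reply: with the saddle point and the minima on both sides kept as optimised at B3LYP-D3(BJ)/def2-SVP, the barrier in electronic energy above the separated molecules in the gas phase comes to 10.9 kcal/mol at B3LYP-D3(BJ)/def2-SVP, 17.8 kcal/mol at B3LYP/6-31G(d) and 19.1 kcal/mol at B3LYP/def2-SVP.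

The reaction energies deserve a paragraph of their own. For the geometry's own level the calculation finds a reaction energy in electronic energy between the separate, relaxed molecules of the two sides at B3LYP-D3(BJ)/def2-SVP in the gas phase that comes to -45.5 kcal/mol. Next stands a reaction energy in electronic energy between the separate, relaxed molecules of the two sides at B3LYP/6-31G(d)//B3LYP-D3(BJ)/def2-SVP in the gas phase that comes to -41.4 kcal/mol. The remaining level yields a reaction energy in electronic energy between the separate, relaxed molecules of the two sides at B3LYP/def2-SVP//B3LYP-D3(BJ)/def2-SVP in the gas phase that comes to -37.6 kcal/mol.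

Only now the shifts of the barrier. Set against B3LYP-D3(BJ)/def2-SVP, B3LYP/6-31G(d)//B3LYP-D3(BJ)/def2-SVP raises the barrier, counted from the separated molecules, by 6.9 kcal/mol, both in electronic energy in the gas phase. The dispersion term has a statement to itself: at B3LYP-D3(BJ)/def2-SVP, in electronic energy, the D3(BJ) dispersion term lowers the barrier, counted from the separated molecules, by 8.2 kcal/mol. Outside that comparison, ωB97M-V/def2-TZVP, which benchmarks usually find more accurate, gives this step a reaction energy of -52.5 kcal/mol on the same geometries. ωB97M-V/def2-TZVP also gives this step a barrier of 15.8 kcal/mol, though it may overshoot there.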